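The bonds to be made and broken carry their atom labels in `C[C@H:5]1[S:6][CH:7]=[C:2]1C(F)(F)F>>C/[CH:5]=[C:2](\C(F)(F)F)[CH:7]=[S:6]`. The step drawn here, read from left to right, is a four-electron ring opening of a 2H-thiete. The reactant is a four-membered ring of S6, C5, C2 and C7, with one sulfur and three carbons, and a double bond between C7 and C2. C5 is a stereocentre bearing a methyl group and a hydrogen, C2 bears the trifluoromethyl group, and C7 bears a hydrogen. S6-C5 breaks. C2-C5 rises to a double bond, S6-C7 rises to a double bond, and C7-C2 drops to a single bond. The product is an open chain with a thioaldehyde end at C7 and S6, and its methyl and trifluoromethyl groups stand cis across the C2-C5 double bond. Barriers are told in electronic energy, at B3LYP-D3(BJ)/def2-SVP; a barrier is counted from the reactant at its lowest located minimum; no structure was relaxed in a solvent model: each such model acts on the gas-phase geometries as they are. The barrier of this step is 21.5 kcal/mol in the gas phase, 21.0 kcal/mol in a conductor-like polarizable continuum model of toluene: the change of medium shifts the barrier by -0.5 kcal/mol. In the class as counted, 106 steps, the shift of the barrier has -0.6 kcal/mol as its median and -1.1 kcal/mol to -0.1 kcal/mol as the span of eight in ten; this step is one of the counted; it lies within that span. Where a further step of this class comes in, the barrier in the conductor-like model of toluene is estimated as the one in the gas phase less 0.6 kcal/mol; the margin that goes with the estimate is 0.5 kcal/mol (so far does the span reach from its median); the margin takes up the spread of the shift: how near a continuum model comes to a real solvent is another matter; with 0.5 kcal/mol of margin on 0.6 kcal/mol, eight cases of ten share the sign of the shift, while its size runs from -1.1 kcal/mol to -0.1 kcal/mol: which way is settled, how far is not. Carried out on this step, the rule gives 21.5 kcal/mol less 0.6 kcal/mol, that is 20.9 kcal/mol, beside 21.0 kcal/mol computed in the conductor-like model of toluene, and that leaves 0.1 kcal/mol, inside the margin; had nothing been taken off, 0.5 kcal/mol would lie between the two.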